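`O=C1N(CC(CC)CC)C(=O)/C(S1)=C/c1cc(C(F)(F)F)[c:3]([O-:6])c(c1)OC.c1c(F)ccc([CH2:2][Br:7])c1`

Two bonds carry this step, O6-C2 and C2-Br7, and here they are in the reaction as drawn: `O=C1N(CC(CC)CC)C(=O)/C(S1)=C/c1cc(C(F)(F)F)[c:3]([O-:6])c(c1)OC.c1c(F)ccc([CH2:2][Br:7])c1>>C(/c1cc(OC)[c:3](c(c1)C(F)(F)F)[O:6][CH2:2]c1ccc(F)cc1)=C1\C(=O)N(CC(CC)CC)C(=O)S1.[Br-:7]`. O6-C2 forms and C2-Br7 breaks. On the right of the arrow, Br7 is a bromide ion and O6 is an ether oxygen. As drawn, the step is an SN2 attack on an alkyl halide by an aryloxide.

What sits around these atoms? In the substrate, O6 bears the formal negative charge and is bonded to C3, a carbon of a benzene ring. The two ring carbons next to C3 carry a methoxy group and a trifluoromethyl group. Elsewhere on the substrate, a five-membered ring holding sulfur, nitrogen and two carbonyl groups is joined to the benzene ring through a carbon-carbon double bond. In the fluorobenzyl bromide, C2 is a methylene carbon: it carries Br7 and a benzene ring with fluorine at the opposite position.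

So you have several questions to put. How long are the two bonds at the saddle point? Do O6 and Br7 stand in a straight line across C2? How far has each bond changed? Which partner gives electrons? And how high does the barrier lie?

Take the bond that breaks: you have C2-Br7 of length 1.98 Å in the path's first minimum, and C2-Br7 at 2.60 Å in the transition structure. For the new bond you get O6-C2 at 1.94 Å at the transition state, and O6-C2 at 1.46 Å at the path's end. How straight is the line of the three atoms? The calculation yields an angle O6-C2-Br7 of 164° at the saddle.

Now, how far has each bond changed? For this question, GFN2-xTB gave the Wiberg bond orders and the charges. You read an O6-C2 bond order of 0.37 in the transition state beside a C2-Br7 bond order of 0.40. C3-O6 is drawn single on both sides of the arrow. Computed, it has a C3-O6 bond order of 1.37.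

Which way does charge go between the partners? The substrate has given up charge at the transition state, and the fluorobenzyl bromide has taken up charge at the transition state.

How high is the step? For the energy, gas-phase free energy (298 K, 1 atm, low modes after Grimme) is meant, counted from the partners' complex, except where stated. A neural network potential named OrbMol v2 provided the energies and coordinates. The step has a barrier of 21.1 kcal/mol. The path was traced from one starting conformer. The potential imitates ωB97M-V in def2-TZVPD.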